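`[Cl:9][C:1][Cl:4].COC(=O)OC(C)(C)[C:8]#[CH:2]>>COC(=O)OC(C)(C)[C:8]1=[CH:2][C:1]1([Cl:9])[Cl:4]`

`[Cl:9][C:1][Cl:4].CC(C)(c1cccc(F)c1)[C:8]#[CH:2]>>CC(C)(c1cccc(F)c1)[C:8]1=[CH:2][C:1]1([Cl:9])[Cl:4]`

Taken from left to right as drawn, each of the two reactions is an addition of a singlet carbene to an alkyne (a cyclopropene forms).

The methoxycarbonyloxy member and the 3-fluorophenyl member share their carbene on the left-hand side: C1, bound to Cl9 and Cl4. Beside the carbene, each left-hand side holds a terminal alkyne, with C2 carrying the hydrogen atom and C8 carrying a quaternary carbon that also bears two methyl groups. The right-hand side of each member is a single molecule containing a three-membered carbon ring. The atoms of that ring are C1, C2 and C8. Two bonds form, and the drawing places them on the carbene carbon: C1-C2 and C1-C8. C2-C8, a triple bond on the left-hand side, stands as a double bond in the ring on the right-hand side. The drawing shows no bond lost. In both members, these changes are the same. The one group that differs is bound to the quaternary carbon. In the methoxycarbonyloxy member it is attached through an oxygen atom, which leads to a carbonyl carbon carrying a methoxy group. In the 3-fluorophenyl member it is a benzene ring with a fluorine atom at the meta position. On each side of each reaction, the quaternary carbon is next to C8, and that one carbon stands between the changed group and C8.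

Reactants and products keep the structures optimised at B3LYP-D3(BJ)/def2-SVP, where their harmonic frequencies are computed as well; which member has the lower, that is the more negative, reaction energy is said only for differences above 1.0 kcal/mol; both reaction energies are defined alike: the difference between the separate, relaxed molecules of the two sides, with the left-hand side subtracted; the level B3LYP-D3(BJ)/def2-SVP and the gas phase are common to the four reaction energies; in the free energies the temperature is 298.15 K and each molecule is an ideal gas at 1 atm; both reactions join two molecules into one; the entropy lost with the free motion of two molecules enters only the free energy, with a plus sign. In electronic energy the reaction energy of the methoxycarbonyloxy member is -75.6 kcal/mol and that of the 3-fluorophenyl member -74.5 kcal/mol; the methoxycarbonyloxy member's reaction energy is the lower of the two, by 1.1 kcal/mol. The methoxycarbonyloxy member's reaction energy in free energy amounts to -59.3 kcal/mol, the 3-fluorophenyl member's to -58.5 kcal/mol, 0.8 kcal/mol from each other: no lower member is named. The difference, the 3-fluorophenyl member's reaction energy less the methoxycarbonyloxy member's, is itself a reaction energy: that of a formal exchange, the 3-fluorophenyl member's reaction run forwards and the methoxycarbonyloxy member's run backwards. On going from electronic energy to free energy the reaction energy of the methoxycarbonyloxy member shifts by +16.3 kcal/mol, the one of the 3-fluorophenyl member by +16.0 kcal/mol; the difference between the two changes by 0.3 kcal/mol, from +1.1 kcal/mol to +0.8 kcal/mol. Within the class (249 counted pairs from 147 reactions), signs aside, the median is 15.8 kcal/mol for a reaction energy's shift and 0.4 kcal/mol for a difference's change, and 0.8 kcal/mol bounds the change in eight pairs out of ten; a lower member can be named in electronic energy in 101 pairs: in free energy the same member is lower in 63, the other in none, and the call is too close in 38; the pairs counted for the class include this pair. On a further pair from this class, take the difference in free energy to be its value in electronic energy: within 0.8 kcal/mol of that value eight times out of ten; the ranking is kept in 63 of 101 ranked pairs; a difference changes by 0.4 kcal/mol in the median, a reaction energy on its own shifts by 15.8 kcal/mol: at least twice as much; what is measured is the change of the kind of energy, not the error of the harmonic treatment. In this pair the difference changes by 0.3 kcal/mol, within the rule's 0.8 kcal/mol; the methoxycarbonyloxy member lies lower in electronic energy, while in free energy no lower member can be named.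

How often such an estimate holds was counted on some computed cases of the class; for further cases it may hold less often.

B3LYP-D3(BJ)/def2-SVP puts the electronic reaction energies too low: on the same geometries ωB97M-V/def2-TZVP gives -69.2 kcal/mol for the methoxycarbonyloxy member and -68.3 kcal/mol for the 3-fluorophenyl member.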